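I start with a ring of six reacting atoms, and I want them drawn before I say anything about them: `Br[c:5]1o[cH:4][cH:3][cH:8]1.Fc1cccc([CH:2]=[O:7])c1>>Fc1cccc([C@H:2]2[C@H:4]3O[C@:5](Br)([CH:8]=[CH:3]3)[O:7]2)c1`. That is the bromo member. I walk round the ring. C4, C3, C8 and C5 are the four carbons of the five-membered ring of the left-hand molecule. O7 and C2 are the carbonyl of the other molecule. Six atoms, and two new contacts close them. C4-C2 forms. C5-O7 forms. The ring oxygen stays bonded to C4 and C5, and it stands outside the six.

Now the rest of the drawing. On the left I see double bonds at C4-C3 and C8-C5, with a single bond at C3-C8. On the right the picture has changed. C3-C8 rises to a double bond. C4-C3 drops to a single bond. C8-C5 drops to a single bond. C2-O7 drops to a single bond. I check C5 in the product. It has four neighbours: the ring oxygen, O7, C8 and its group. I check C2 as well. It has O7, C4, a hydrogen and the benzene ring.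

The other molecule, `O=Cc1cccc(F)c1`, is the same in every member. Its fluorine stands on the benzene ring, outside the six reacting atoms.

What changes, then? Only the group on C5. The five left-hand molecules are `Br[c:5]1[cH:8][cH:3][cH:4]o1`, `CO[c:5]1[cH:8][cH:3][cH:4]o1`, `CS[c:5]1[cH:8][cH:3][cH:4]o1`, `CC[c:5]1[cH:8][cH:3][cH:4]o1` and `Cl[c:5]1[cH:8][cH:3][cH:4]o1`, in the order bromo, methoxy, methylthio, ethyl, chloro. That group sits directly on a reacting atom, the carbon that takes up O7. C4, the carbon that takes up C2, carries a hydrogen in all five. It lies two bonds from C5, through the ring oxygen.

I sort the members by the atom attached to C5. Bromo and chloro attach a halogen. Methoxy attaches oxygen. Methylthio attaches sulfur. Ethyl attaches carbon. All five close the same ring of six reacting atoms, and the same atoms take up the new bonds.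

Three questions stay open. How high is the climb for each member? Where does the saddle point stand on the path? Which other quantity changes along with the climb? I take them one at a time.

One convention comes along with the energies: unless the sentence names something else, read every energy as electronic energy at ωB97M-V/def2-TZVP on geometries from B3LYP-D3(BJ)/def2-SVP in the gas phase and every barrier as measured from the separated molecules. The members are compared by their exo transition states, and the endo ones are left out. The calculation arranges the members in rising order of the barrier in electronic energy above the separated molecules at ωB97M-V/def2-TZVP//B3LYP-D3(BJ)/def2-SVP in the gas phase: the methoxy member, 16.0 kcal/mol; the ethyl member, 22.0 kcal/mol, and the methylthio member, 22.6 kcal/mol, about the same; the chloro member, 24.1 kcal/mol, and the bromo member, 24.7 kcal/mol, about the same. Across the series that makes a range of 8.7 kcal/mol between the lowest and the highest value of the barrier in electronic energy above the separated molecules at ωB97M-V/def2-TZVP//B3LYP-D3(BJ)/def2-SVP in the gas phase in the series.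

Now I look at the two ends of the reaction, the separated molecules and the product. What does each member come to there? Here the members line up in rising order of the reaction energy in electronic energy between the separate, relaxed molecules of the two sides at ωB97M-V/def2-TZVP//B3LYP-D3(BJ)/def2-SVP in the gas phase: the methoxy member, -3.9 kcal/mol; the ethyl member, 1.1 kcal/mol, and the chloro member, 1.2 kcal/mol, and the bromo member, 1.8 kcal/mol, and the methylthio member, 2.1 kcal/mol, about the same.

Next, the place of the saddle point on the path. The transition state is central in all five members.

I want to look inside that saddle point, bond by bond. A word on the measure: by bond order is meant the Wiberg bond order in the IAO basis, at B3LYP-D3(BJ)/def2-SVP. I begin with the new carbon-carbon bond. With oxygen or sulfur on C5, C4-C2 has covered 66% of the way to its product bond order at the transition state of the methoxy member, and C4-C2 has covered 70% of the way to its product bond order at the transition state of the methylthio member. With a halogen or carbon on C5, C4-C2 has covered 63% of the way to its product bond order at the transition state of the bromo member, C4-C2 has covered 63% of the way to its product bond order at the transition state of the chloro member, and C4-C2 has covered 63% of the way to its product bond order at the transition state of the ethyl member.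

Then the new carbon-oxygen bond, all five at once. The calculation sets the members out in rising order of the share of its change in bond order that C5-O7 has made at the transition state: the methoxy member, 34%; the methylthio member, 40%, and the bromo member, 42%, and the chloro member, 42%, and the ethyl member, 43%, about the same.

Now I put the two new bonds of one member side by side. I do this for the two members with oxygen and sulfur on C5. At the transition state of the methoxy member, C5-O7 is less advanced than C4-C2. Likewise, at the transition state of the methylthio member, C5-O7 is less advanced than C4-C2.

Bond orders done, I go to plain geometry. Each saddle point has two distances that I can lay over the drawing. The halogen pair comes with C4-C2 at 1.88 Å and C5-O7 at 1.96 Å at the transition state of the bromo member and C4-C2 at 1.89 Å and C5-O7 at 1.96 Å at the transition state of the chloro member. The group attached through carbon comes with C4-C2 at 1.89 Å and C5-O7 at 1.96 Å at the transition state of the ethyl member. The groups attached through oxygen and sulfur come with C4-C2 at 1.84 Å and C5-O7 at 2.06 Å at the transition state of the methoxy member and C4-C2 at 1.81 Å and C5-O7 at 2.01 Å at the transition state of the methylthio member.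

Does the C4-C2 distance at the transition state go along with the barrier?

Among the five members, in every pair that differs in both, the lower barrier in electronic energy above the separated molecules at ωB97M-V/def2-TZVP//B3LYP-D3(BJ)/def2-SVP in the gas phase goes with the shorter C4-C2 distance at the transition state; in three further pairs the barrier differs though that distance does not.

Does the C5-O7 distance at the transition state go along with the barrier?

Among the five members, in every pair that differs in both, the lower barrier in electronic energy above the separated molecules at ωB97M-V/def2-TZVP//B3LYP-D3(BJ)/def2-SVP in the gas phase goes with the longer C5-O7 distance at the transition state; in two further pairs the barrier differs though that distance does not.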